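On seeing `CC(C)(C)[C:6]12O[CH:8]1[C:4](C)=[CH:5]2` next to `CC(C)(C)[c:6]1o[cH:8][c:4](C)[cH:5]1`, the forecaster thought of a compact bicyclic skeleton opening up into a flat five-membered ring. In the starting material a three-membered ring made of oxygen, C6 and C8 shares one edge with a four-membered ring made of C6, C5, C4 and C8. That shared edge is C6-C8, and it breaks. Once it is gone, oxygen and the four carbons are left as one ring, with the tert-butyl group still on C6 and the methyl group still on C4.

The forecaster reasoned that both small rings would be relieved in one motion and that the product ring would be a very stable one. It expected the step to give off a great deal of energy. The forecaster concluded that the transition state should therefore come early, with the central bond needing only a partial stretch. The forecaster argued that the tert-butyl group would be more comfortable on the flat product carbon and would support radical-like or cationic character growing on C6. The forecaster assumed that the methyl group on C4 would be a bystander. In the forecaster's view the lone pairs of the bridging oxygen would feed electrons into the loosening framework and would ease the cleavage. The forecaster concluded that the climb should cost less than the opening of an ordinary four-membered ring with one double bond.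

Now to the computed path, beginning with the geometry of the bond that goes. The optimised starting structure has C6-C8 measuring 1.46 Å at the reactant end of the path, and the saddle point has C6-C8 measuring 1.78 Å at the transition state. On this distance, the forecast of 1.98 Å for C6-C8 was 0.20 Å too long.

The next question is what the electrons are doing at that point. A word on terms: by bond order is meant the Wiberg bond order in the IAO basis, by charge the IAO charge, at B3LYP-D3(BJ)/def2-SVP. The saddle point shows a C6-C8 bond order of 0.39 at the transition state. Around the four-membered ring the calculation finds a C6-C5 bond order of 1.05, a C4-C5 bond order of 1.27 and a C4-C8 bond order of 1.21. The two ends of the breaking bond can be followed by their charges. C6 carries 0.20 e on C6 at the reactant end of the path and 0.41 e on C6 at the transition state. Its partner carries 0.03 e on C8 at the reactant end of the path and -0.11 e on C8 at the transition state. As for the course of the path, along the path the bonds change in one stage. How far along has the central bond come at the top? By the bond-order count, C6-C8 stands at 67% of its change in bond order at the transition state. Regarding the place of the saddle point on the path, the blind forecast that the transition state would be early does not hold: the saddle point is late.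

What remains is the energy. For everything that follows, the level is ωB97M-V/def2-TZVP//B3LYP-D3(BJ)/def2-SVP in the gas phase and the energies are given in electronic energy, unless something else is named; a barrier is counted from the minimum at the reactant end of the path. The overall change is a reaction energy in electronic energy between the minima at the two ends of the path at ωB97M-V/def2-TZVP//B3LYP-D3(BJ)/def2-SVP in the gas phase that comes to -62.0 kcal/mol. For the height of the climb three methods were tried on the same geometries. One of them yields a 40.6 kcal/mol barrier in electronic energy above the minimum at the reactant end of the path at B3LYP-D3(BJ)/def2-SVP in the gas phase. A second yields a 39.0 kcal/mol barrier in electronic energy above the minimum at the reactant end of the path at M06-2X/def2-TZVP//B3LYP-D3(BJ)/def2-SVP in the gas phase. The third, the reference for this text, yields a 40.9 kcal/mol barrier in electronic energy above the minimum at the reactant end of the path at ωB97M-V/def2-TZVP//B3LYP-D3(BJ)/def2-SVP in the gas phase. The blind forecast of 14.0 kcal/mol for the barrier in electronic energy above the minimum at the reactant end of the path at ωB97M-V/def2-TZVP//B3LYP-D3(BJ)/def2-SVP in the gas phase was 26.9 kcal/mol too low.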